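`C=CC[N:5]=[N+:2]=[N-:4].CN(C)/[CH:3]=[CH:1]/C#N`

The bonds to make are N5-C3 and N4-C1, and the reaction as drawn is `C=CC[N:5]=[N+:2]=[N-:4].CN(C)/[CH:3]=[CH:1]/C#N>>C=CC[N:5]1[N:2]=[N:4][C@H:1](C#N)[C@H:3]1N(C)C`. No bond breaks outright. N5 is the azide nitrogen that carries the allyl chain, N2 is the central nitrogen and N4 is the terminal one. On the alkene partner, C3 carries the dimethylamino group and C1 carries the cyano group. N5 has to join the carbon with the amine on it, and N4 has to join the carbon with the cyano group on it. In the product, C3-C1 drops to a single bond and N5-N2 drops to a single bond. Reading round the drawn product gives a ring of five atoms: N5, N2, N4, C1 and C3. The alkene at the end of the allyl chain stays as drawn, and so do the cyano and dimethylamino groups.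

As drawn, from left to right, this step is a 1,3-dipolar cycloaddition of an azide to an alkene.

The saddle point and the minima on both sides were optimised at B3LYP-D3(BJ)/def2-SVP in gas phase, and every other level here is a single point on those structures. At the saddle point the reacting atoms form a ring of five atoms. Two practical questions stand open. How high is the barrier to joining these two molecules? And how far does that number differ from one level to the next?

Energies are given in electronic energy at B3LYP-D3(BJ)/def2-SVP in the gas phase and a barrier is counted from the separated molecules, unless something else is named.

Take the shifts one level at a time. The first of the other levels differs in the basis set alone, and there, set against B3LYP-D3(BJ)/def2-SVP, B3LYP-D3(BJ)/6-31G(d)//B3LYP-D3(BJ)/def2-SVP lowers the barrier, counted from the separated molecules, by 2.0 kcal/mol; both barriers are in electronic energy in the gas phase. A second level also differs in the basis set alone: set against B3LYP-D3(BJ)/def2-SVP, B3LYP-D3(BJ)/def2-TZVP//B3LYP-D3(BJ)/def2-SVP raises the barrier, counted from the separated molecules, by 4.1 kcal/mol; both barriers are in electronic energy in the gas phase. The next level has a new functional and a new basis set, and set against B3LYP-D3(BJ)/def2-SVP, M06-2X/6-31G(d)//B3LYP-D3(BJ)/def2-SVP raises the barrier, counted from the separated molecules, by 2.8 kcal/mol; both barriers are in electronic energy in the gas phase. The remaining level also differs in both parts of its name: set against B3LYP-D3(BJ)/def2-SVP, ωB97X-D/6-311+G(d,p)//B3LYP-D3(BJ)/def2-SVP raises the barrier, counted from the separated molecules, by 4.2 kcal/mol; both barriers are in electronic energy in the gas phase.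

Now the barriers themselves, level by level. Keeping the structures of the saddle point and of the minima on both sides as B3LYP-D3(BJ)/def2-SVP gave them, the barrier in electronic energy above the separated molecules in the gas phase is 14.4 kcal/mol at B3LYP-D3(BJ)/def2-SVP, 12.4 kcal/mol at B3LYP-D3(BJ)/6-31G(d), 18.5 kcal/mol at B3LYP-D3(BJ)/def2-TZVP, 17.2 kcal/mol at M06-2X/6-31G(d) and 18.6 kcal/mol at ωB97X-D/6-311+G(d,p).

The energy of the whole change, from the two reactants to the product, comes next, in the same order of levels. The starting figure is a -15.1 kcal/mol reaction energy at B3LYP-D3(BJ)/def2-SVP in the gas phase, in electronic energy, between the separate, relaxed molecules of the two sides. Next comes a -16.9 kcal/mol reaction energy at B3LYP-D3(BJ)/6-31G(d)//B3LYP-D3(BJ)/def2-SVP in the gas phase, in electronic energy, between the separate, relaxed molecules of the two sides. After that stands a -8.2 kcal/mol reaction energy at B3LYP-D3(BJ)/def2-TZVP//B3LYP-D3(BJ)/def2-SVP in the gas phase, in electronic energy, between the separate, relaxed molecules of the two sides. The calculation then has a -23.6 kcal/mol reaction energy at M06-2X/6-31G(d)//B3LYP-D3(BJ)/def2-SVP in the gas phase, in electronic energy, between the separate, relaxed molecules of the two sides. The series ends with a -19.8 kcal/mol reaction energy at ωB97X-D/6-311+G(d,p)//B3LYP-D3(BJ)/def2-SVP in the gas phase, in electronic energy, between the separate, relaxed molecules of the two sides.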